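Question: for the step `C/[N:7]=[CH:9]/[O:3][C:1](=O)c1ccoc1>>C[N:7]([CH:9]=[O:3])[C:1](=O)c1ccoc1`, how high is the barrier and what does the transition state look like?

The forecaster had the structures and the bonds that change before it and no number of the calculation. As drawn, from left to right, this step is a Mumm rearrangement.

Read from the drawing, O3 links C9 to the acyl carbon C1, which also bears the carbonyl oxygen and the furan ring. C9 carries one hydrogen and a double bond to N7, and N7 carries the methyl group. On the product side N7 holds three single bonds, to the methyl carbon, to C9 and to C1, and C9 is a formyl carbon with O3 as its carbonyl oxygen. So N7-C1 forms and O3-C1 breaks. In the same step C9-O3 rises to a double bond and C9-N7 drops to a single bond.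

The forecaster reasoned that the lone pair of N7 would add to C1 as O3-C1 lengthened. It reasoned that the loss of double-bond character in C9-N7 would belong to the same motion. The forecaster judged C1 to be an electrophilic carbon. The forecaster assumed that a rotation about C9-O3 would be enough to bring C1 over the lone pair. The forecaster expected a price on the other side from holding N7, C9, O3 and C1 nearly in one plane. It expected a further price from lost conjugation between O3 and C9, a mistaken premise, since C9-O3 gains double-bond character and what O3 loses is its conjugation with the C1 carbonyl. From that balance the forecaster inferred a single figure for the barrier. The forecaster argued that the tight cyclic geometry would force the two bonds to comparable lengths at the saddle point. The forecaster expected N7-C1 to be somewhat longer than O3-C1. It expected a transition state roughly midway along the path.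

Turning to the calculation, the level is ωB97M-V/def2-TZVP//B3LYP-D3(BJ)/def2-SVP in the gas phase and the energies are given in free energy (harmonic, 1 atm), unless something else is named; a barrier is counted from the reactant at its lowest located minimum. Between the two sides of the step lies a reaction energy of -16.1 kcal/mol in free energy (harmonic, 1 atm) between the separate, relaxed molecules of the two sides at ωB97M-V/def2-TZVP//B3LYP-D3(BJ)/def2-SVP in the gas phase. The effect of a surrounding medium comes next. Going from the gas phase to the SMD (solvation model based on density) continuum model of acetonitrile at B3LYP-D3(BJ)/def2-SVP, in electronic energy, moves the barrier, counted from the reactant at its lowest located minimum, by 0.8 kcal/mol, which counts as about the same. Going from the gas phase to a conductor-like polarizable continuum model of toluene at B3LYP-D3(BJ)/def2-SVP, in electronic energy, moves the barrier, counted from the reactant at its lowest located minimum, by 0.1 kcal/mol, which counts as about the same. For the barrier itself, keeping the structures of the saddle point and of the minima on both sides as B3LYP-D3(BJ)/def2-SVP gave them, the barrier in free energy (harmonic, 1 atm) above the reactant at its lowest located minimum in the gas phase is 23.1 kcal/mol at B3LYP-D3(BJ)/def2-SVP, 22.6 kcal/mol at B3LYP-D3(BJ)/def2-TZVP, 27.8 kcal/mol at M06-2X/def2-TZVP, 22.5 kcal/mol at PBE0-D3(BJ)/def2-TZVP and 24.9 kcal/mol at ωB97M-V/def2-TZVP. The blind forecast of 27.0 kcal/mol for the barrier in free energy (harmonic, 1 atm) above the reactant at its lowest located minimum at ωB97M-V/def2-TZVP//B3LYP-D3(BJ)/def2-SVP in the gas phase was 2.1 kcal/mol too high.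

For the forming bond, the optimised structures have N7-C1 at 1.43 Å at the product end of the path and N7-C1 at 1.92 Å at the transition state. The forecast of 1.95 Å for N7-C1 was 0.03 Å too long, which counts as a hit. The breaking bond shows O3-C1 at 1.38 Å at the reactant end of the path and O3-C1 at 1.82 Å at the transition state. The forecast of 1.85 Å for O3-C1 was 0.03 Å too long, which counts as a hit.

How far have the bonds come at the saddle point? As to the terms, the bond orders are of Wiberg's kind, in the IAO basis and the charges are IAO charges, at B3LYP-D3(BJ)/def2-SVP. Among the charges, the calculation has O3 with a charge of -0.34 e at the reactant end of the path and O3 with a charge of -0.44 e at the transition state. The bonds drawn as forming and breaking show N7-C1 with a bond order of 0.41 and O3-C1 with a bond order of 0.44. Around C9 the computed structure has C9-O3 with a bond order of 1.33 and C9-N7 with a bond order of 1.60. N7-C1 has made 39% of its change in bond order, and O3-C1 has made 56% of its change in bond order. On average the two forming and breaking bonds stand at 47% of their change in bond order. The blind forecast that the transition state would be central holds: this is a central transition state.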